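Question: for the step `CO[C@H:3]1[CH:9]=[C:7](c2cccnc2)[C:2]1=O>>CO/[CH:3]=[CH:9]\[C:7](c1cccnc1)=[C:2]=O`, how high is the barrier, how long is C2-C3 at the transition state, and what does that transition state look like?

The forecaster could see the two structures, the bonds that change, the level and the medium, and it could see no number of the calculation. The reactant is drawn with a four-membered ring. In that ring C2 bears the carbonyl oxygen, C3 bears a hydrogen and the methoxy group, C7 bears the pyridyl ring and C9 bears a hydrogen, with the ring double bond between C7 and C9. On the way to the product C2-C3 breaks, C9-C3 rises to a double bond, C7-C9 drops to a single bond and C2-C7 rises to a double bond. The drawn product carries the ketene unit at C7 and the methoxy group on the alkene carbon C3.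

The step drawn here, read from left to right, is an electrocyclic ring opening of a cyclobutenone to a vinylketene.

The forecaster reasoned that the barrier should depend on what the opening ring releases, on the developing ketene and on the rotation of the group on C3. It expected the methoxy group to rotate outward as a strong pi donor and to lower the barrier noticeably, but it was mistaken about the rotation, since the Z alkene of the drawn product requires that group to rotate inward. The forecaster thought that the pyridyl ring on C7 would conjugate with the emerging ketene and add a further stabilisation. The forecaster concluded that both groups would bring the barrier down, and it put a figure on the result. The forecaster pictured the breaking bond stretched at the transition state, and it put a figure on that length too. It concluded that the transition state should be central and should not be late.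

Now to the calculation, and to the breaking bond. The saddle point of this step has a single imaginary frequency of 686i cm-1, and the path runs in one stage. The optimised structures have C2-C3 at 1.58 Å at the reactant end of the path and C2-C3 at 2.11 Å at the transition state. The forecast of 2.10 Å for C2-C3 is 0.01 Å shorter than the calculated value and counts as a hit.

Next comes the look of the transition state, bond by bond. By bond order is meant the Wiberg bond order in the IAO basis, by charge the IAO charge, at B3LYP-D3(BJ)/def2-SVP. The saddle point has a C2-C3 bond order of 0.41 at the transition state, with a C2-C7 bond order of 1.28 and a C9-C3 bond order of 1.28 beside it. The bond C7-C9 stands at a C7-C9 bond order of 1.34. C2-C3 has made 56% of its change in bond order. The blind forecast that the transition state would be central holds: the transition state is central.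

The two carbons of the breaking bond remain to be looked at. The atom C2 carries 0.34 e on C2 at the reactant end of the path and 0.35 e on C2 at the transition state. The atom C3 carries 0.04 e on C3 at the reactant end of the path and 0.01 e on C3 at the transition state.

The energies come last. The level is ωB97M-V/def2-TZVP//B3LYP-D3(BJ)/def2-SVP in the gas phase and the energies are given in electronic energy, unless something else is named; a barrier is counted from the minimum at the reactant end of the path. The step has a reaction energy in electronic energy between the minima at the two ends of the path at ωB97M-V/def2-TZVP//B3LYP-D3(BJ)/def2-SVP in the gas phase that comes to 1.4 kcal/mol.

Does the medium move the barrier? Going from the gas phase to the SMD (solvation model based on density) continuum model of acetonitrile at B3LYP-D3(BJ)/def2-SVP, in electronic energy, moves the barrier, counted from the reactant at its lowest located minimum, by 0.8 kcal/mol, which counts as about the same. Going from the gas phase to the SMD (solvation model based on density) continuum model of toluene at B3LYP-D3(BJ)/def2-SVP, in electronic energy, moves the barrier, counted from the reactant at its lowest located minimum, by 0.8 kcal/mol, which counts as about the same.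

How high is the climb itself? Keeping the structures of the saddle point and of the minima on both sides as B3LYP-D3(BJ)/def2-SVP gave them, the barrier in electronic energy above the minimum at the reactant end of the path in the gas phase is 31.9 kcal/mol at B3LYP-D3(BJ)/def2-SVP, 32.4 kcal/mol at B3LYP-D3(BJ)/6-31G(d), 36.7 kcal/mol at M06-2X/6-31G(d), 36.9 kcal/mol at ωB97X-D/6-311+G(d,p) and 36.7 kcal/mol at ωB97M-V/def2-TZVP. The blind forecast of 25.0 kcal/mol for the barrier in electronic energy above the minimum at the reactant end of the path at ωB97M-V/def2-TZVP//B3LYP-D3(BJ)/def2-SVP in the gas phase lies 11.7 kcal/mol under the calculated value.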